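Student: How does this open chain turn into a ring, and what does the calculation say about that step?

Tutor: Start with the groups on the drawing: `CC(C)C[C:6]#[N+:9][N-:8]/[C:5](C1CC1)=[N:7]/C>>CC(C)C[c:6]1[n:7](C)[c:5](C2CC2)[n:8][n:9]1`

C6 carries an isobutyl group and is joined to N9 by a triple bond. N9 bears a formal plus charge and its neighbour N8 a formal minus charge. C5 carries a cyclopropyl ring, with a single bond to N8 and a double bond to N7, and N7 carries a methyl group. Now follow the chain from one end to the other: C6, N9, N8, C5, N7.

As drawn, from left to right, this step is a ring closure of an N-imidoyl nitrile imine to a 4H-1,2,4-triazole.

C6 and N7 stand at the two ends of that chain, so a bond between them closes a ring. The product holds a five-membered ring. The new bond is C6-N7, and no bond breaks as drawn. In the drawn product, C6-N9 drops from a triple to a double bond, C5-N7 drops to a single bond and N8-C5 rises to a double bond.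

That leaves three questions. How far apart are the closing atoms at the saddle point? How far have the bonds moved there? And how high is the climb?

Take the distance. The saddle point has a single imaginary frequency of 195i cm-1, and the optimised structure has C6-N7 measuring 2.50 Å at the transition state. The finished ring has C6-N7 measuring 1.38 Å at the product end of the path.

Now the bonds. Here the charges are IAO charges and the bond orders are of Wiberg's kind, in the IAO basis, at B3LYP-D3(BJ)/def2-SVP. C6-N7 has covered 11% of the way to its product bond order at the transition state, and the new link stands at a C6-N7 bond order of 0.17. Around the chain, the structure has a C6-N9 bond order of 2.25, a C5-N7 bond order of 1.69 and an N8-C5 bond order of 1.14. This is an early transition state, and the path has a single stage.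

What do the two closing atoms carry? The calculation places 0.07 e on C6 at the reactant end of the path and -0.38 e on N7. At the saddle point, the values are 0.12 e on C6 at the transition state and -0.36 e on N7.

That brings us to the climb. For what comes next, energies are given in electronic energy with zero-point energy at ωB97M-V/def2-TZVP//B3LYP-D3(BJ)/def2-SVP in the gas phase and a barrier is counted from the reactant at its lowest located minimum, unless something else is named. The ring closure needs a 4.0 kcal/mol barrier in electronic energy with zero-point energy above the reactant at its lowest located minimum at ωB97M-V/def2-TZVP//B3LYP-D3(BJ)/def2-SVP in the gas phase. Going from the gas phase to the SMD (solvation model based on density) continuum model of acetonitrile at B3LYP-D3(BJ)/def2-SVP, in electronic energy, moves the barrier, counted from the reactant at its lowest located minimum, by 0.3 kcal/mol: the two values count as about the same.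

And where does the step end? The calculation arrives at a -59.6 kcal/mol reaction energy in electronic energy with zero-point energy between the reactant and the product, each at its lowest located minimum at ωB97M-V/def2-TZVP//B3LYP-D3(BJ)/def2-SVP in the gas phase.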